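Read the drawing first: `C(c1ccc(Cl)cc1)(=O)NC(=O)N(C[CH:7]=[CH2:1])c1c(cc(O)c(C)[c:8]1)C(C)C>>CC(C)c1c2N(C(=O)NC(=O)c3ccc(cc3)Cl)C[CH:7][CH2:1][c:8]2c(C)c(O)c1`. C8 is the ring carbon that carries the radical. Its two ring neighbours bear a methyl group and the nitrogen. That nitrogen holds two arms: an allyl chain, whose double bond joins C7 and C1, and a urea chain capped by a chlorobenzoyl group. The next ring carbon along bears an isopropyl group, and a hydroxyl group sits beside the methyl-bearing carbon. Read left to right, the step is a six-membered ring closure by an aryl radical on an allyl group. One bond forms, C1-C8, and C1-C7 falls to a single bond, which leaves the radical on C7 in the new ring.

The forecaster reasoned that an aryl radical was very reactive and had no stabilization to lose. It reasoned that the intrinsic barrier should be small and the transition state early. The forecaster argued that the short tether would hamper the approach to C1. It expected this to raise the barrier above that of an intermolecular aryl addition. The forecaster thought the methyl group next to C8 would add a small penalty. It expected the forming C1-C8 bond to be long at the saddle point.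

Now the geometry. In the reactant the computation returns C1-C7 at 1.32 Å at the reactant end of the path. The transition state shows C1-C8 of length 2.31 Å at the transition state and C1-C7 measuring 1.35 Å in the transition state. The guess of 2.32 Å for C1-C8 is 0.01 Å longer than the calculated value. The product shows a C1-C8 length of 1.52 Å at the path's end and C1-C7 measuring 1.49 Å at the path's end.

How large is the barrier? For the energies, gas-phase electronic energy is meant, counted from the starting minimum. A neural network potential named OrbMol v2 produced both geometries and energies. The step needs a barrier of 4.1 kcal/mol. The blind guess of 8.0 kcal/mol for the barrier lies 3.9 kcal/mol over the calculated value. The balance of the step is a -37.4 kcal/mol reaction energy from the first minimum to the last. The path began from a single starting conformer. The potential was built to copy ωB97M-V/def2-TZVPD.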